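`CC(C)[C:2]#[N+:3][O-:8].C/[CH:1]=[CH:9]/C=O>>CC(C)[C:2]1=[N:3][O:8][C@@H:9](C=O)[C@@H:1]1C`

`CC(C)[C:2]#[N+:3][O-:8].C/[CH:1]=[CH:9]/C(F)(F)F>>CC(C)[C:2]1=[N:3][O:8][C@@H:9](C(F)(F)F)[C@@H:1]1C`

As drawn, from left to right, either reaction is a 1,3-dipolar cycloaddition of a nitrile oxide to an alkene.

Both reactions start from the same nitrile oxide, `CC(C)[C:2]#[N+:3][O-:8]`: a chain of C2, N3 and O8, with a triple bond between C2 and N3, a positive charge on N3, a negative charge on O8 and an isopropyl group on C2. The alkene partner is `C/[CH:1]=[CH:9]/C=O` in the formyl member and `C/[CH:1]=[CH:9]/C(F)(F)F` in the trifluoromethyl member. Each has a trans double bond, C1-C9, with a methyl group on C1.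

Two bonds form in each reaction: C2-C1 and O8-C9. No bond is drawn as breaking outright. C1-C9 drops to a single bond, and C2-N3 drops to a double bond.

The one group that is changed is the substituent on C9: a formyl group in the formyl member, a trifluoromethyl group in the trifluoromethyl member. It sits directly on a reacting atom, C9 being one end of the new O8-C9 bond.

The products are the isoxazolines `CC(C)[C:2]1=[N:3][O:8][C@@H:9](C=O)[C@@H:1]1C` and `CC(C)[C:2]1=[N:3][O:8][C@@H:9](C(F)(F)F)[C@@H:1]1C`. Each has a ring of five atoms, running C2, N3, O8, C9, C1, and each ring carbon keeps its substituent.

Gaps of 1.0 kcal/mol or less are left uncalled; each structure is the one optimised in the gas phase, and the solvent model is laid on it by a single point; either member's barrier starts from the separated molecules; every barrier below is an electronic energy at B3LYP-D3(BJ)/def2-SVP.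

In the gas phase the barrier is 6.7 kcal/mol for the formyl member and 9.4 kcal/mol for the trifluoromethyl member; the formyl member's is the lower by 2.7 kcal/mol.

In a conductor-like polarizable continuum model of toluene, the formyl member has a barrier of 8.2 kcal/mol and the trifluoromethyl member one of 10.1 kcal/mol, a gap of 1.9 kcal/mol with the formyl member as the lower.

The formyl member's barrier moves by +1.5 kcal/mol from the gas phase to the conductor-like model of toluene, the trifluoromethyl member's by +0.7 kcal/mol; with its sign, as the trifluoromethyl member's barrier less the formyl member's, the gap reads +2.7 kcal/mol and then +1.9 kcal/mol: a move of 0.8 kcal/mol.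

Among 781 counted pairs that 884 reactions of the class form, by size, the median move is 0.9 kcal/mol for a barrier and 0.2 kcal/mol for a gap, and eight gaps of ten move by 0.4 kcal/mol or less; counted over the 445 pairs whose gap is called in the gas phase: the same order in the conductor-like model of toluene in 420, the other order in none, too close to call in 25; this pair is one of those counted.

When a further pair of the class is taken up, the gap in the gas phase stands for the gap in the conductor-like model of toluene, give or take 0.4 kcal/mol in eight cases of ten; a barrier by itself moves by 0.9 kcal/mol in the median, at least twice as far as a gap (0.2 kcal/mol); how true the continuum model is lies outside these numbers.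

Worked on this pair: a move of 0.8 kcal/mol, beyond the 0.4 kcal/mol that eight of ten keep; the order of the two holds, with the formyl member the lower in the gas phase as in the conductor-like model of toluene.

How often such an estimate holds was counted on some computed cases of the class; for further cases it may hold less often.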